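`C[CH:4](C)[CH:2](N)[N:9]=[O:1]>>C[CH:4](C)/[N+:9]([O-:1])=[CH:2]/N` In this rearrangement, which has come furthest at the transition state: the bond between the isopropyl carbon and the amino-bearing carbon, or the new bond from the isopropyl carbon to the nitroso nitrogen?

As drawn, the reactant `C[CH:4](C)[CH:2](N)[N:9]=[O:1]` is a carbon chain in which one carbon bears an amino group, a nitroso group and an isopropyl group. The product `C[CH:4](C)/[N+:9]([O-:1])=[CH:2]/N` has the isopropyl group on a positively charged nitrogen that also bears a negatively charged oxygen and is doubly bonded to the amino-bearing carbon. C2-C4 breaks and C4-N9 forms.

The Wiberg bond orders (IAO basis, at B3LYP-D3(BJ)/def2-SVP) of the bonds that change, each at the reactant end of the path, at the transition state and at the product end: C4-N9 0.01, 0.33, 0.92; C2-C4 0.96, 0.27, 0.00; N9-O1 1.93, 1.40, 1.19; C2-N9 0.91, 1.25, 1.49. C4 is the isopropyl carbon, bonded to two methyl groups, C2 is the carbon that keeps the amino group, and N9 is the nitroso nitrogen; in the calculation, of the bonds that form or break, C2-C4, which breaks, has come furthest at the transition state, 72% of its change in bond order, and C4-N9, which forms, least, 35%. Over the bonds that form or break (C4-N9 and C2-C4), and not over those that only change their order, the synchronicity at the transition state comes to 0.65; at 1 all of them would have gone through the same share of their change in bond order.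

Again reactant end, transition state, product end of the path: the labelled atoms' IAO charges, at B3LYP-D3(BJ)/def2-SVP, in e: O1 -0.24, -0.50, -0.59; N9 0.05, -0.03, 0.20; C4 -0.08, -0.04, 0.01; C2 0.06, 0.11, 0.02. O1 is the nitroso oxygen, the terminal atom bonded only to N9, and among the labelled atoms O1 has become more negative by 0.26 e on the way to the transition state, more than any other. As drawn, O1 sits one atom away from the C2-C4 bond, with N9 between it and C2. About half of the shift in charge on the labelled atoms is done by the transition state.

For the migration of the isopropyl group from carbon to nitrogen, the computed path shows a 37.7 kcal/mol barrier in electronic energy above the minimum at the reactant end of the path at ωB97M-V/def2-TZVP//B3LYP-D3(BJ)/def2-SVP in the gas phase.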